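Which bonds have to be made and broken in `CCC/[C:9](C)=[S+:7]/[O-:4].CC(C)[C:5]#[CH:2]>>CCC[C@@:9]1(C)[S:7][O:4][CH:2]=[C:5]1C(C)C`? Two bonds are new: C9-C5 forms and O4-C2 forms. C9-S7 drops to a single bond. C5-C2, drawn triple on the left, ends as a double bond on the right. Look at where the groups sit. C9 carries a methyl and a propyl group, C5 carries the isopropyl group, and C2 keeps its hydrogen. On the left you see a formal plus on S7 and a formal minus on O4, and the drawn product carries no formal charges. Walk around its ring and you count five atoms: C9, S7, O4, C2 and C5.

The step drawn here, read from left to right, is a 1,3-dipolar cycloaddition of a sulfine (a thiocarbonyl oxide) to an alkyne.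

Now the question for today: how high is the barrier? And when you quote "the barrier" of this one saddle point, which number do you mean? Does it shift with the kind of energy, with the level, with the medium? Let us fix a starting point. Barriers are counted from the separated molecules; unless something else is named they are given in electronic energy, in the gas phase, at ωB97M-V/def2-TZVP//B3LYP-D3(BJ)/def2-SVP. On that footing the calculation arrives at a barrier of 26.1 kcal/mol in electronic energy above the separated molecules at ωB97M-V/def2-TZVP//B3LYP-D3(BJ)/def2-SVP in the gas phase.

Start walking through the kinds of energy. Zero-point energy is the vibrational energy that a molecule keeps even in its lowest vibrational state. What does that term do here? You get a barrier of 27.4 kcal/mol in electronic energy with zero-point energy above the separated molecules at ωB97M-V/def2-TZVP//B3LYP-D3(BJ)/def2-SVP in the gas phase.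

What about enthalpy? The step has a barrier of 26.7 kcal/mol in enthalpy above the separated molecules at ωB97M-V/def2-TZVP//B3LYP-D3(BJ)/def2-SVP in the gas phase.

And free energy? The computed saddle point now stands at a barrier of 41.1 kcal/mol in free energy (harmonic, 1 atm) above the separated molecules at ωB97M-V/def2-TZVP//B3LYP-D3(BJ)/def2-SVP in the gas phase. Now swap the treatment of the low modes, and you reach a barrier of 41.5 kcal/mol in free energy (low modes after Grimme, 1 atm) above the separated molecules at ωB97M-V/def2-TZVP//B3LYP-D3(BJ)/def2-SVP in the gas phase. Then swap the standard state. You find a barrier of 39.2 kcal/mol in free energy (harmonic, 1 M) above the separated molecules at ωB97M-V/def2-TZVP//B3LYP-D3(BJ)/def2-SVP in the gas phase, and beside it a barrier of 39.6 kcal/mol in free energy (low modes after Grimme, 1 M) above the separated molecules at ωB97M-V/def2-TZVP//B3LYP-D3(BJ)/def2-SVP in the gas phase.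

What if you keep the structures and change the level of theory? With the saddle point and the minima on both sides kept as optimised at B3LYP-D3(BJ)/def2-SVP, the barrier in electronic energy above the separated molecules in the gas phase comes to 15.9 kcal/mol at B3LYP-D3(BJ)/def2-SVP, 25.6 kcal/mol at B3LYP/6-31G(d), 21.3 kcal/mol at M06-2X/6-311+G(d,p), 20.6 kcal/mol at ωB97X-D/def2-SVP and 26.1 kcal/mol at ωB97M-V/def2-TZVP. Take the shifts one at a time. Set against B3LYP-D3(BJ)/def2-SVP, B3LYP/6-31G(d)//B3LYP-D3(BJ)/def2-SVP raises the barrier, counted from the separated molecules, by 9.7 kcal/mol, both in electronic energy in the gas phase. In the same way, set against B3LYP-D3(BJ)/def2-SVP, M06-2X/6-311+G(d,p)//B3LYP-D3(BJ)/def2-SVP raises the barrier, counted from the separated molecules, by 5.5 kcal/mol, both in electronic energy in the gas phase. Likewise, set against B3LYP-D3(BJ)/def2-SVP, ωB97X-D/def2-SVP//B3LYP-D3(BJ)/def2-SVP raises the barrier, counted from the separated molecules, by 4.8 kcal/mol, both in electronic energy in the gas phase.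

Last comes the medium: what does a continuum around the molecules do to the barrier? Going from the gas phase to a conductor-like polarizable continuum model of toluene at B3LYP-D3(BJ)/def2-SVP, in electronic energy, raises the barrier, counted from the separated molecules, by 1.8 kcal/mol. With the other solvent, going from the gas phase to a conductor-like polarizable continuum model of acetonitrile at B3LYP-D3(BJ)/def2-SVP, in electronic energy, raises the barrier, counted from the separated molecules, by 3.3 kcal/mol.

Where does the step lead? The step has a reaction energy in electronic energy between the minima at the two ends of the path at ωB97M-V/def2-TZVP//B3LYP-D3(BJ)/def2-SVP in the gas phase that comes to -39.2 kcal/mol. It also has a reaction energy in electronic energy between the minima at the two ends of the path at B3LYP-D3(BJ)/def2-SVP in the gas phase that comes to -48.5 kcal/mol.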